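Start with what sits on the reacting atoms. The first partner, `Br[C:4](=[CH2:9])[CH:7]=[O:8]`, carries bromine on C4, and C4 also holds the terminal methylene C9 and the aldehyde carbon C7, which ends in O8. So C9, C4, C7 and O8 make a four-atom chain with a double bond at each end. The second partner, `CCO[CH:2]=[CH2:1]`, is a vinyl ether: the ethoxy group is attached to C2, and C1 is the free methylene end.

The product is `CCO[C@@H:2]1[CH2:9][C:4](Br)=[CH:7][O:8][CH2:1]1`, a six-membered ring holding one oxygen. Reading the labels across, the unsubstituted end C9 of the bromo compound is joined to the ethoxy-bearing C2, and the carbonyl oxygen O8 is joined to the methylene C1. Two bonds form: C9-C2 is a new bond between carbons, and O8-C1 is a new bond from oxygen to carbon. Inside the old chain, C9-C4 drops to a single bond, C7-O8 drops to a single bond, and C4-C7 rises to a double bond, so that the bromine ends up on a ring alkene. The vinyl ether's C2-C1 drops to a single bond as well. At the saddle point the reacting atoms form a ring of six atoms, and the arrangement is endo.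

Three things are open. How high is the climb? Where on the path does the top lie? How long are the two new bonds near the top, and how long are they on the way to the product?

Two conventions need stating. For the energies, what follows is electronic energy at B3LYP-D3(BJ)/def2-SVP in the gas phase wherever nothing else is named, with each barrier counted from the complex of the two partners. For the bonding, by bond order is meant the Wiberg bond order in the IAO basis, by charge the IAO charge.

Now follow the path from the reactant end and look at the two gaps that have to close, carbon to carbon and oxygen to carbon. In the calculation, 50% into the stretch of the path in which the bonds change, the electronic energy at B3LYP-D3(BJ)/def2-SVP in the gas phase stands at 26.4 kcal/mol above the complex of the two partners; C9-C2 is 2.10 Å long (bond order 0.43), O8-C1 is 2.06 Å long (0.35).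

Where is the summit? On this path the transition state lies at 51% of the stretch of the path in which the bonds change. As for its character, judged by how far the bond changes have come, the transition state is central. On the way the changes are spread, along the path the bonds change in one stage.

The height of the summit comes out as a barrier of 26.5 kcal/mol in electronic energy above the complex of the two partners at B3LYP-D3(BJ)/def2-SVP in the gas phase. A second energy on the same geometry yields a barrier of 31.4 kcal/mol in electronic energy above the complex of the two partners at ωB97M-V/def2-TZVP//B3LYP-D3(BJ)/def2-SVP in the gas phase.

Past the top, the thing to watch is again the pair of closing contacts, and with them the energy on the product side. Computed there, 75% into the stretch of the path in which the bonds change, the electronic energy at B3LYP-D3(BJ)/def2-SVP in the gas phase stands at 13.7 kcal/mol above the complex of the two partners; C9-C2 is 1.80 Å long (bond order 0.80), O8-C1 is 1.83 Å long (0.70).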